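The trifluoromethyl member: `CC(=O)[N-:7]/[N+:4](C)=[N:8]/C(F)(F)F.Cl[C:3]#[CH:5]>>CC(=O)[N:7]1[N:4](C)[N:8](C(F)(F)F)[CH:5]=[C:3]1Cl`

The difluoromethyl member: `CC(=O)[N-:7]/[N+:4](C)=[N:8]/C(F)F.Cl[C:3]#[CH:5]>>CC(=O)[N:7]1[N:4](C)[N:8](C(F)F)[CH:5]=[C:3]1Cl`

The pair shown is made of two reactions of a single class: from left to right as drawn, a 1,3-dipolar cycloaddition of an azimine to an alkyne each time.

The trifluoromethyl member and the difluoromethyl member share the same alkyne, with chlorine on C3 and hydrogen on C5. They also share the same chain of three nitrogens, N7, N4 and N8, with an acetyl group on N7 and a methyl group on N4. On the left-hand side of each reaction stand two separate molecules: the open-chain azimine and the alkyne. In the azimine, N7 carries the formal negative charge and N4 the formal positive charge, and N4 is double-bonded to N8. C3 and C5 are joined by a triple bond. On the right-hand side stands one uncharged molecule, a five-membered ring of N7, N4, N8, C5 and C3. Two bonds are new: N8-C5 and N7-C3. No bond is lost outright: N8-N4 drops to a single bond, and C5-C3 is a double bond in the ring. The one group that is changed is the group on N8, trifluoromethyl in the trifluoromethyl member and difluoromethyl in the difluoromethyl member. On both sides of each reaction it sits directly on N8, an atom whose bonds change.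

The same structures, those optimised in the gas phase, are used in both media; lower means more negative or less positive, and a lower member is named only where the two differ by more than 1.0 kcal/mol; what is compared throughout is the electronic reaction energy at B3LYP-D3(BJ)/def2-SVP; either member's reaction energy is a difference between the separate, relaxed molecules of the two sides: right-hand side less left-hand side. Taken in the gas phase, the reaction energy is -65.5 kcal/mol in the trifluoromethyl member's case and -71.4 kcal/mol in the difluoromethyl member's: a difference of 5.9 kcal/mol, and the difluoromethyl member lies lower. The trifluoromethyl member has a reaction energy of -62.5 kcal/mol in a conductor-like polarizable continuum model of acetonitrile, the difluoromethyl member one of -69.4 kcal/mol; the difference comes to 6.9 kcal/mol, and the lower value belongs to the difluoromethyl member. The difluoromethyl member's reaction energy less the trifluoromethyl member's equals the energy of an exchange on paper, in which the difluoromethyl member's reaction runs forwards and the trifluoromethyl member's backwards. The step from the gas phase to the conductor-like model of acetonitrile changes the reaction energy of the trifluoromethyl member by +3.0 kcal/mol and that of the difluoromethyl member by +2.0 kcal/mol: the difference goes from -5.9 kcal/mol to -6.9 kcal/mol, a change of 1.0 kcal/mol. The count for this class covers 570 pairs built from 377 reactions: a reaction energy shifts by 6.7 kcal/mol in the median, a difference by 1.4 kcal/mol (sizes only); eight in ten differences change by 3.1 kcal/mol at most; a lower member is named in the gas phase in 447 pairs; in the conductor-like model of acetonitrile that member stays lower in 399, gives way in 4, and the call is too close in 44; this pair was itself counted. If a further pair from the class is to be judged, take the difference as it stands in the gas phase and use that value in the conductor-like model of acetonitrile: eight pairs out of ten stay within 3.1 kcal/mol; the ranking is kept in 399 of 447 ranked pairs; single reaction energies are shifted at least twice as much, 6.7 kcal/mol against 1.4 kcal/mol in the median; what is measured is the change of medium, not the error of the continuum model. Held against that rule, this pair's difference changes by 1.0 kcal/mol, within the rule's 3.1 kcal/mol; in the gas phase as in the conductor-like model of acetonitrile, the lower reaction energy belongs to the difluoromethyl member.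

How often such an estimate holds was counted on some computed cases of the class; for further cases it may hold less often.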